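On the board we have `O=[N+]([O-])c1cccc([N:4]=[N+:9]=[N-:1])c1.CN(C)[CH:3]=[CH2:7]>>CN(C)[C@H:3]1[N:4](c2cccc([N+](=O)[O-])c2)[N:9]=[N:1][CH2:7]1`. Two bonds have to be made, N4-C3 and N1-C7. Nothing has to break outright: C3-C7 drops to a single bond, N4-N9 drops to a single bond, and N1-N9 is drawn double on both sides.

The step drawn here, read from left to right, is a 1,3-dipolar cycloaddition of an azide to an alkene.

Let us read the atoms. N4 carries the aryl ring with its nitro group, C3 carries the dimethylamino group, and C7 is the methylene end of the alkene. In the product, N4, N9, N1, C7 and C3 make up a ring of five atoms, three nitrogens and two carbons.

At the saddle point the reacting atoms form a ring of five atoms. We locate that saddle point, and the minima on both sides, at B3LYP-D3(BJ)/def2-SVP in the gas phase; every other level here is a single point on those geometries. So what are we asking? How high is the barrier at the level of the geometries? How far does that number differ at each of the other levels? And what does each level give for the reaction energy?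

One convention before we write any energy: unless the sentence names something else, read every energy as electronic energy at B3LYP-D3(BJ)/def2-SVP in the gas phase and every barrier as measured from the separated molecules.

We take the shifts first, beginning with the level that keeps the basis set of our geometries and carries another functional. Set against B3LYP-D3(BJ)/def2-SVP, PBE0-D3(BJ)/def2-SVP//B3LYP-D3(BJ)/def2-SVP moves the barrier, counted from the separated molecules, by 0.3 kcal/mol: the two values count as about the same; both barriers are in electronic energy in the gas phase. Then come the two levels with other basis sets. Set against B3LYP-D3(BJ)/def2-SVP, B3LYP/6-31G(d)//B3LYP-D3(BJ)/def2-SVP raises the barrier, counted from the separated molecules, by 4.3 kcal/mol (this shift includes the effect of dropping the dispersion correction); both barriers are in electronic energy in the gas phase. The third level on the board carries another functional and another basis set. Set against B3LYP-D3(BJ)/def2-SVP, M06-2X/6-311+G(d,p)//B3LYP-D3(BJ)/def2-SVP raises the barrier, counted from the separated molecules, by 5.4 kcal/mol; both barriers are in electronic energy in the gas phase.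

Now the barriers themselves, in the same sequence. For our reference, the calculation gives a barrier of 3.8 kcal/mol in electronic energy above the separated molecules at B3LYP-D3(BJ)/def2-SVP in the gas phase. Beneath it we write a barrier of 4.1 kcal/mol in electronic energy above the separated molecules at PBE0-D3(BJ)/def2-SVP//B3LYP-D3(BJ)/def2-SVP in the gas phase. The next line carries a barrier of 8.1 kcal/mol in electronic energy above the separated molecules at B3LYP/6-31G(d)//B3LYP-D3(BJ)/def2-SVP in the gas phase. The third of the other levels gives a barrier of 9.2 kcal/mol in electronic energy above the separated molecules at M06-2X/6-311+G(d,p)//B3LYP-D3(BJ)/def2-SVP in the gas phase.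

That leaves the two ends of the path, the product set against the reactants, level by level in the same sequence. Our reference level gives a -27.2 kcal/mol reaction energy in electronic energy between the separate, relaxed molecules of the two sides at B3LYP-D3(BJ)/def2-SVP in the gas phase. We put down beside it a -34.7 kcal/mol reaction energy in electronic energy between the separate, relaxed molecules of the two sides at PBE0-D3(BJ)/def2-SVP//B3LYP-D3(BJ)/def2-SVP in the gas phase. Then comes a -21.4 kcal/mol reaction energy in electronic energy between the separate, relaxed molecules of the two sides at B3LYP/6-31G(d)//B3LYP-D3(BJ)/def2-SVP in the gas phase. The board closes with a -31.1 kcal/mol reaction energy in electronic energy between the separate, relaxed molecules of the two sides at M06-2X/6-311+G(d,p)//B3LYP-D3(BJ)/def2-SVP in the gas phase.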